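`C/[CH:2]=[N:9]/O.N#[C:3][O:5]N`

A methyl group and one hydrogen sit on C2 of the oxime `C/[CH:2]=[N:9]/O`, and a hydroxyl group sits on N9, the other end of its carbon-nitrogen double bond; in `N#[C:3][O:5]N`, C3 is the carbon of a cyano group and O5, bonded to it, bears an amino group: `C/[CH:2]=[N:9]/O.N#[C:3][O:5]N>>C[CH:2]([N:9](O)[C:3]#N)[O:5]N`. This step is classed by the bonds that change in it: a carbon-nitrogen bond forms, a carbon-oxygen bond forms, a carbon-oxygen bond breaks and a carbon-nitrogen double bond becomes a single bond; the other members are steps that start from two molecules, taken from a public data set and computed anew, that share this pattern. Of a structure only the changing bonds, and which of them have an atom in common, decide on membership; 10 non-hydrogen atoms is the largest member's size. The double bond between C2 and N9 is the site that takes up both new bonds. N9-C3 forms at the nitrogen end and C2-O5 forms at the carbon end, O5-C3 breaks, and C2-N9 drops to a single bond. The cyano group passes from O5 to N9, and O5 passes to C2 with its amino group. At the saddle point the reacting atoms C2, N9, C3 and O5 form a ring of four atoms. New in the product `C[CH:2]([O:5]N)[N:9](O)[C:3]#N` are the aminooxy group on C2, which now bears four single bonds, and the cyano group on N9, which now bears three. Electronic energies in the gas phase, barriers from the separated molecules; both levels on geometries from B3LYP-D3(BJ)/def2-SVP. The barrier of this step: 40.5 kcal/mol at B3LYP-D3(BJ)/def2-SVP; 47.9 kcal/mol at ωB97M-V/def2-TZVP; the move, +7.4 kcal/mol. In its class, 70 steps computed alike, the same change comes to +4.3 kcal/mol in the median and to between +2.3 kcal/mol and +7.9 kcal/mol in eight of ten: this step lies inside that span. The barrier at B3LYP-D3(BJ)/def2-SVP with the class's median added came within 3.6 kcal/mol of the barrier at ωB97M-V/def2-TZVP in eight of ten or more of these steps: allow for as much on a next step of the class. Left as it stands, this step's 40.5 kcal/mol at B3LYP-D3(BJ)/def2-SVP lies 7.4 kcal/mol from its barrier at ωB97M-V/def2-TZVP; the class's median added gives a sum of 44.8 kcal/mol, 3.1 kcal/mol away: within the allowance. This step is one of the 70 steps counted.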